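The ring of atoms in which the bonds change has five members at the saddle point of `C1CC[CH:5]=[N+:4]([O-:7])C1.COC[C:6]#[C:8]C>>COC[C:6]1=[C:8](C)[O:7][N:4]2CCCC[C@H:5]21`: C5, N4 and O7 come from one molecule, C6 and C8 from the other.

The step drawn here, read from left to right, is a 1,3-dipolar cycloaddition of a nitrone to an alkyne.

What must change, going by the drawing? In `C1CC[CH:5]=[N+:4]([O-:7])C1`, a six-membered ring, C5 is double-bonded to N4, which carries a positive charge and bears O7 with a negative charge. In `COC[C:6]#[C:8]C`, C6 and C8 share a triple bond; C6 bears the methoxymethyl group and C8 a methyl group. Two bonds form, C5-C6 and O7-C8. C5-N4 drops to a single bond. C6-C8 is drawn as a double bond in `COCC1=C(C)ON2CCCC[C@@H]12`.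

Where do the structures come from? The saddle point and the minima on both sides were optimised at B3LYP-D3(BJ)/def2-SVP, and every other level in this text is a single point on those structures.

How high is the barrier, and what energy separates the two sides? The level is B3LYP-D3(BJ)/def2-SVP in the gas phase, the energies are given in electronic energy and a barrier is counted from the separated molecules, unless something else is named. The step has a 4.7 kcal/mol barrier in electronic energy above the separated molecules at B3LYP-D3(BJ)/def2-SVP in the gas phase. Beside it stands a reaction energy of -49.6 kcal/mol in electronic energy between the separate, relaxed molecules of the two sides at B3LYP-D3(BJ)/def2-SVP in the gas phase.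

Now exchange the basis set and keep the rest of the name: what does B3LYP-D3(BJ)/6-31G(d) give on these structures? The answer is a 4.5 kcal/mol barrier in electronic energy above the separated molecules at B3LYP-D3(BJ)/6-31G(d)//B3LYP-D3(BJ)/def2-SVP in the gas phase. With it comes a reaction energy of -50.0 kcal/mol in electronic energy between the separate, relaxed molecules of the two sides at B3LYP-D3(BJ)/6-31G(d)//B3LYP-D3(BJ)/def2-SVP in the gas phase. From B3LYP-D3(BJ)/def2-SVP to B3LYP-D3(BJ)/6-31G(d)//B3LYP-D3(BJ)/def2-SVP the barrier, counted from the separated molecules, moves by 0.2 kcal/mol: the two values count as about the same; both barriers are in electronic energy in the gas phase.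

Take the dispersion term away from that level: what stands at B3LYP/6-31G(d)? On those geometries the step comes out with a 13.4 kcal/mol barrier in electronic energy above the separated molecules at B3LYP/6-31G(d)//B3LYP-D3(BJ)/def2-SVP in the gas phase. Its partner is a reaction energy of -40.6 kcal/mol in electronic energy between the separate, relaxed molecules of the two sides at B3LYP/6-31G(d)//B3LYP-D3(BJ)/def2-SVP in the gas phase. From B3LYP-D3(BJ)/def2-SVP to B3LYP/6-31G(d)//B3LYP-D3(BJ)/def2-SVP the barrier, counted from the separated molecules, rises by 8.7 kcal/mol; both barriers are in electronic energy in the gas phase.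

What happens with a change of both functional and basis set, at PBE0-D3(BJ)/def2-TZVP? The step now has an 8.0 kcal/mol barrier in electronic energy above the separated molecules at PBE0-D3(BJ)/def2-TZVP//B3LYP-D3(BJ)/def2-SVP in the gas phase. Next to that stands a reaction energy of -49.1 kcal/mol in electronic energy between the separate, relaxed molecules of the two sides at PBE0-D3(BJ)/def2-TZVP//B3LYP-D3(BJ)/def2-SVP in the gas phase. From B3LYP-D3(BJ)/def2-SVP to PBE0-D3(BJ)/def2-TZVP//B3LYP-D3(BJ)/def2-SVP the barrier, counted from the separated molecules, rises by 3.3 kcal/mol; both barriers are in electronic energy in the gas phase.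

One level remains: what does ωB97X-D/def2-TZVP make of the same structures? The calculation arrives at an 11.7 kcal/mol barrier in electronic energy above the separated molecules at ωB97X-D/def2-TZVP//B3LYP-D3(BJ)/def2-SVP in the gas phase. For the two sides it has a reaction energy of -46.6 kcal/mol in electronic energy between the separate, relaxed molecules of the two sides at ωB97X-D/def2-TZVP//B3LYP-D3(BJ)/def2-SVP in the gas phase. From B3LYP-D3(BJ)/def2-SVP to ωB97X-D/def2-TZVP//B3LYP-D3(BJ)/def2-SVP the barrier, counted from the separated molecules, rises by 7.0 kcal/mol; both barriers are in electronic energy in the gas phase.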